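Structures first. I read the step as drawn: `Cc1ccc([C:1]#[N+:9][N-:4]C)cc1.CS(=O)(=O)[C:7]#[N:2]>>Cc1ccc(-[c:1]2[n:9][n:4](C)[c:7](S(C)(=O)=O)[n:2]2)cc1`

C1 carries a benzene ring, and that ring has a methyl group at the opposite position. N9 stands next to C1, and C1 and N9 are joined by a triple bond as drawn. N4 stands on the other side of N9 and carries a methyl group of its own. N9 has a formal positive charge and N4 a formal negative one. That is one partner. In the other, C7 carries the methylsulfonyl group and is joined by a triple bond to N2, the bare end of the cyano group. Now I connect the ends. C1-N2 forms. N4-C7 forms. The product holds a five-membered ring with the benzene ring and the methylsulfonyl group on it.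

The step drawn here, read from left to right, is a 1,3-dipolar cycloaddition of a nitrile imine to a cyano group.

My questions are plain. How high is the barrier on the way to that ring? What happens to the number when I change the kind of energy? What happens when I change the level? Where does the path end?

I fix my convention now: energies are given in electronic energy at ωB97M-V/def2-TZVP//B3LYP-D3(BJ)/def2-SVP in the gas phase and a barrier is counted from the complex of the two partners, unless something else is named. The step then has a barrier that comes to 2.8 kcal/mol in electronic energy above the complex of the two partners at ωB97M-V/def2-TZVP//B3LYP-D3(BJ)/def2-SVP in the gas phase.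

I go through the kinds of energy one at a time. With zero-point energy the step has a barrier that comes to 3.1 kcal/mol in electronic energy with zero-point energy above the complex of the two partners at ωB97M-V/def2-TZVP//B3LYP-D3(BJ)/def2-SVP in the gas phase. Enthalpy is next, and the step has a barrier that comes to 2.2 kcal/mol in enthalpy above the complex of the two partners at ωB97M-V/def2-TZVP//B3LYP-D3(BJ)/def2-SVP in the gas phase.

The next quantity is the reversible work needed, at constant temperature and pressure, to bring the starting state up to the saddle point.

The calculation assigns the step a barrier that comes to 5.3 kcal/mol in free energy (harmonic, 1 atm) above the complex of the two partners at ωB97M-V/def2-TZVP//B3LYP-D3(BJ)/def2-SVP in the gas phase. Now I change the treatment of the low modes, and the step has a barrier that comes to 4.5 kcal/mol in free energy (low modes after Grimme, 1 atm) above the complex of the two partners at ωB97M-V/def2-TZVP//B3LYP-D3(BJ)/def2-SVP in the gas phase. The standard state is my last change of this sort. The harmonic treatment gives a barrier that comes to 5.3 kcal/mol in free energy (harmonic, 1 M) above the complex of the two partners at ωB97M-V/def2-TZVP//B3LYP-D3(BJ)/def2-SVP in the gas phase. The other treatment of the low modes gives a barrier that comes to 4.5 kcal/mol in free energy (low modes after Grimme, 1 M) above the complex of the two partners at ωB97M-V/def2-TZVP//B3LYP-D3(BJ)/def2-SVP in the gas phase.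

Next I keep the geometries and change the level. With the saddle point and the minima on both sides kept as optimised at B3LYP-D3(BJ)/def2-SVP, the barrier in electronic energy above the complex of the two partners in the gas phase comes to 2.0 kcal/mol at B3LYP-D3(BJ)/def2-SVP, 3.0 kcal/mol at M06-2X/6-311+G(d,p), 1.6 kcal/mol at PBE0-D3(BJ)/def2-TZVP, 3.5 kcal/mol at ωB97X-D/def2-TZVP and 2.8 kcal/mol at ωB97M-V/def2-TZVP.

I take one pair on its own. Set against B3LYP-D3(BJ)/def2-SVP, ωB97X-D/def2-TZVP//B3LYP-D3(BJ)/def2-SVP raises the barrier, counted from the complex of the two partners, by 1.5 kcal/mol; both barriers are in electronic energy in the gas phase.

Solvent comes last, with two continuum settings. The barrier, counted from the complex of the two partners, moves by 0.4 kcal/mol on the way from the gas phase into a conductor-like polarizable continuum model of acetonitrile, at B3LYP-D3(BJ)/def2-SVP, in electronic energy: the two values count as about the same. The barrier, counted from the complex of the two partners, moves by 0.3 kcal/mol on the way from the gas phase into a conductor-like polarizable continuum model of toluene, at B3LYP-D3(BJ)/def2-SVP, in electronic energy: the two values count as about the same.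

That leaves the end of the path. The step has a reaction energy of -92.7 kcal/mol in electronic energy between the minima at the two ends of the path at ωB97M-V/def2-TZVP//B3LYP-D3(BJ)/def2-SVP in the gas phase.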